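The bonds that have to be made and broken stand in the labelled reaction `C[C:3](C)=[O+:9][O-:6].CCC[NH:7]C>>CCC[N:7](C)[C:3](C)(C)[O:9][OH:6]`. The step drawn here, read from left to right, is an addition of an N-H bond across a carbonyl oxide. Two new bonds appear on the product side, C3-N7 and O6-H7, and one is gone, N7-H7. The molecule on the left, `C[C:3](C)=[O+:9][O-:6]`, is the carbonyl oxide: a chain of three heavy atoms, C3, O9 and O6, drawn with a double bond between C3 and O9, a formal positive charge on O9 and a formal negative charge on the terminal O6. Two methyl groups sit at C3. The second molecule, `CCC[NH:7]C`, is a secondary amine: N7 bears a methyl group, a propyl group and H7, the hydrogen that passes to oxygen in this step. In the product `CCC[N:7](C)[C:3](C)(C)[O:9][OH:6]`, C3 is a saturated carbon with four single bonds, one of them to the amine nitrogen N7, and C3-O9 drops to a single bond. The former H7 stands on the terminal oxygen O6, where it completes a hydroperoxide group, and N7, having lost its hydrogen, is a tertiary amine nitrogen. Both formal charges of the carbonyl oxide are gone from the drawing of the product, a neutral molecule. Both reaction energies are differences between the separate, relaxed molecules of the two sides, product side less reactant side; everything here is at B3LYP-D3(BJ)/def2-SVP in the gas phase, the geometries and harmonic frequencies too; throughout this class two molecules become one; ideal gases, 1 atm for each species, 298.15 K: so the free energies are defined; the entropy term is the step's change of entropy times minus the temperature, and entropy that is lost gives that term a plus sign. This step's reaction energy is -41.8 kcal/mol in electronic energy and -24.6 kcal/mol in free energy: a correction of +17.2 kcal/mol. The entropy term alone comes to +14.4 kcal/mol: the product is one molecule where two moved and turned freely, and that motion is now vibration; beside the entropy term stands +2.8 kcal/mol of zero-point energy and thermal enthalpy. For the 30,148 computed steps of whatever class in which two molecules become one, the largest with 28 non-hydrogen atoms, the median of the corrections is +18.1 kcal/mol and four in five fall between +16.0 kcal/mol and +19.8 kcal/mol; so the rule by the count of molecules reads, for a step of no known class: its electronic reaction energy plus 18.1 kcal/mol, with 2.1 kcal/mol as the margin. That count is mostly of cycloadditions, though, and a whole class of any kind can lie outside its margin, often at about 15 kcal/mol. Within the class, over 41 counted steps, the correction has its median at +15.8 kcal/mol; +13.9 kcal/mol to +17.2 kcal/mol holds four of five; the step told here stands at the upper end of that range. The class's own rule puts the reaction energy in free energy of a further step of the class at its electronic reaction energy plus 15.8 kcal/mol, margin 1.9 kcal/mol, the greatest distance from the median inside that range; at least four in five of the counted steps lie within it; it is the correction's spread that the margin measures: how accurate the reaction energy is at this level is another matter. This step by the count of molecules: -23.7 kcal/mol, against -24.6 kcal/mol from the calculation, a gap of 0.9 kcal/mol, inside the count's margin of 2.1 kcal/mol. Worked with the class's median, -41.8 kcal/mol plus 15.8 kcal/mol comes to -26.0 kcal/mol, which lies 1.4 kcal/mol from the computed -24.6 kcal/mol, inside the class's margin of 1.9 kcal/mol; the nearer estimate is the one by the count of molecules.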